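The two molecules are `C[C:5]#[N+:3][O-:4]` and `COC[C:6](C(=O)OC)=[CH2:2]`. In the first, C5 carries a methyl group and is triply bonded to N3, which bears a formal positive charge and holds O4, formally negative. In the second, C2 is an unsubstituted methylene end, while its double-bond partner C6 carries two groups: a methyl ester and a methoxymethyl group. The product `COC[C@@:6]1(C(=O)OC)[O:4][N:3]=[C:5](C)[CH2:2]1` is a ring of five atoms as drawn, in which O4 is attached to the carbon that holds both substituents and the methylene carbon is attached to the methyl-bearing carbon.

Reading reactants against product, C5-C2 forms and O4-C6 forms. C5-N3 drops to a double bond, and C2-C6 drops to a single bond. At the saddle point the reacting atoms form a ring of five atoms, and the ester carbonyl group is s-cis to the reacting C2-C6 double bond. The saddle point and the minima on both sides were optimised at B3LYP-D3(BJ)/def2-SVP in the gas phase; each further level enters as a single point on those structures.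

Two questions are then open. How high is the barrier at the level of the geometries? And what do the two further levels return for the same structures?

A convention is needed before any energy appears: what follows is electronic energy at B3LYP-D3(BJ)/def2-SVP in the gas phase wherever nothing else is named, with each barrier counted from the separated molecules. For this cycloaddition the optimisation level yields a barrier in electronic energy above the separated molecules at B3LYP-D3(BJ)/def2-SVP in the gas phase that comes to 6.2 kcal/mol. The single points on these structures come next, starting with a barrier in electronic energy above the separated molecules at M06-2X/6-311+G(d,p)//B3LYP-D3(BJ)/def2-SVP in the gas phase that comes to 11.6 kcal/mol. The remaining level supplies a barrier in electronic energy above the separated molecules at ωB97M-V/def2-TZVP//B3LYP-D3(BJ)/def2-SVP in the gas phase that comes to 10.9 kcal/mol.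

The reaction energies are a separate matter. The geometry's own level has a reaction energy of -41.8 kcal/mol in electronic energy between the separate, relaxed molecules of the two sides at B3LYP-D3(BJ)/def2-SVP in the gas phase. The second level in the series has a reaction energy of -46.6 kcal/mol in electronic energy between the separate, relaxed molecules of the two sides at M06-2X/6-311+G(d,p)//B3LYP-D3(BJ)/def2-SVP in the gas phase. The third has a reaction energy of -48.6 kcal/mol in electronic energy between the separate, relaxed molecules of the two sides at ωB97M-V/def2-TZVP//B3LYP-D3(BJ)/def2-SVP in the gas phase.

What remains is the size of each difference in the barrier for this one saddle point. Set against B3LYP-D3(BJ)/def2-SVP, M06-2X/6-311+G(d,p)//B3LYP-D3(BJ)/def2-SVP raises the barrier, counted from the separated molecules, by 5.4 kcal/mol, both in electronic energy in the gas phase. Set against B3LYP-D3(BJ)/def2-SVP, ωB97M-V/def2-TZVP//B3LYP-D3(BJ)/def2-SVP raises the barrier, counted from the separated molecules, by 4.6 kcal/mol, both in electronic energy in the gas phase.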